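The two partners are `C=[NH+][O-]` and `C=CC`, written with labels as `[O-:3][NH+:5]=[CH2:1]` and `C=[CH:2]C`. In the first partner a methylene carbon, C1, is doubly bonded to N5. This nitrogen bears one hydrogen and a formal positive charge, and it is singly bonded to O3, which bears the formal negative charge. In the second partner C2 is the inner carbon of the alkene. It carries a methyl group, a double bond to a terminal methylene group, and the hydrogen H2. The product `C=[C:2](C)[O:3][NH:5][CH3:1]` keeps the carbon-carbon double bond and the methyl group on C2, but O3 now stands where H2 was, and the former H2 is found on C1, which has become a methyl group on a neutral N5.

Comparison of the drawings gives the list of events. The bond C2-H2 breaks. The bond C2-O3 forms, and the bond C1-H2 forms as well. The bond C1-N5 drops to a single bond. The atoms C1, N5, O3, C2 and H2 are thereby linked in a closed chain, and the reacting atoms form a ring of five atoms at the transition state.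

The drawings leave several things open. Where on the path does the transition state lie? How far has each of the three bonds come at that point? Does the hydrogen leave C2 in a separate event from the arrival of O3, or is there one stage only? How high is the barrier?

Two conventions are needed for the walk along the path: the bond orders are of Wiberg's kind, in the IAO basis, and the level is B3LYP-D3(BJ)/def2-SVP in the gas phase and the energies are given in electronic energy, unless something else is named; a barrier is counted from the complex of the two partners.

The place to look near the reactant end is the position of H2 between its two carbons, and the gap between C2 and O3: at 2% of the stretch of the path in which the bonds change the electronic energy at B3LYP-D3(BJ)/def2-SVP in the gas phase is 24.4 kcal/mol above the complex of the two partners, with C1-H2 at 1.93 Å (bond order 0.05), C2-O3 at 2.24 Å (0.09), C2-H2 at 1.09 Å (0.89).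

The next thing to find is the top of the profile. According to the calculation, the transition state comes at 47% of the stretch of the path in which the bonds change, and judged by how far the bond changes have come, the transition state is central. As for the three bonds there, C1-H2, C2-O3 and C2-H2 are about equally far along at the transition state. On the question of separate events, the path has a single stage.

Just beyond the top, H2 is again the atom to watch, now with its distances to both C1 and C2 set against the distance from C2 to O3: at 49% of the stretch of the path in which the bonds change the electronic energy at B3LYP-D3(BJ)/def2-SVP in the gas phase is 48.9 kcal/mol above the complex of the two partners, with C1-H2 at 1.41 Å (bond order 0.48), C2-O3 at 1.87 Å (0.51), C2-H2 at 1.38 Å (0.47).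

What remains is the height. The path's own top corresponds to a barrier of 49.1 kcal/mol in electronic energy above the complex of the two partners at B3LYP-D3(BJ)/def2-SVP in the gas phase. A single-point energy on the same geometries yields a barrier of 52.9 kcal/mol in electronic energy above the complex of the two partners at ωB97M-V/def2-TZVP//B3LYP-D3(BJ)/def2-SVP in the gas phase.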